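In the reactant `[H]/N=[C:1]([O:8]N)/[CH:6]=[CH:5]\C`, C1 is an imine carbon that carries three things: the doubly bonded nitrogen with its hydrogen, the oxygen O8 of an aminooxy group, and the vinylic carbon C6. C6 is doubly bonded to C5, and C5 bears a methyl group. In the product `C[CH:5]([O:8]N)[CH:6]=[C:1]=N`, the aminooxy group sits on C5, which keeps its methyl group and is now a saturated carbon. C1 has become the middle atom of a cumulated unit, doubly bonded both to nitrogen and to C6. Reading the two drawings against each other gives the bond changes. C5-O8 forms. C1-O8 breaks. C6-C5 drops to a single bond. C1-C6 rises to a double bond. The oxygen thus travels from one end of a three-carbon chain to the other, and the reacting atoms C1, C6, C5 and O8 form a ring of four atoms at the transition state.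

From the structures alone, the forecaster reasoned that a shift of a heavy atom across such a small ring should be electronically unfavourable. It reasoned that the oxygen would have to bridge two distant carbons, and that neither orbital overlap nor charge stabilisation would help in the gas phase. The forecaster judged the conjugated reactant to be the more stable partner of the cumulated product, so the step was expected to cost energy overall and to have a high barrier. The forecaster thought the aminooxy group a reasonable leaving group, and it reasoned that the lone pair of the imine nitrogen would weaken the bond from C1 to oxygen. The old bond should therefore stretch before bonding to C5 develops. The forecaster argued that an energy-consuming step with a tardy new bond should have a late transition state. With one saddle point and no intermediate, the path was expected to run in one stage.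

Two conventions come before the numbers: unless something else is named, an energy here is an electronic energy at B3LYP-D3(BJ)/def2-SVP in the gas phase, and a barrier is counted from the minimum at the reactant end of the path. Also, bond orders are Wiberg bond orders in the IAO basis and charges are IAO charges. The place to look on the path is the top, where O8 hangs between its two carbon partners: 53% into the stretch of the path in which the bonds change, the electronic energy at B3LYP-D3(BJ)/def2-SVP in the gas phase stands at 59.5 kcal/mol above the minimum at the reactant end of the path; C5-O8 is 2.09 Å long (bond order 0.38), C1-O8 is 2.03 Å long (0.34). For the climb to this point the calculation gives a 59.5 kcal/mol barrier in electronic energy above the minimum at the reactant end of the path at B3LYP-D3(BJ)/def2-SVP in the gas phase. A second functional on the same geometry yields a 64.4 kcal/mol barrier in electronic energy above the minimum at the reactant end of the path at ωB97M-V/def2-TZVP//B3LYP-D3(BJ)/def2-SVP in the gas phase. The blind forecast of 45.0 kcal/mol for the barrier in electronic energy above the minimum at the reactant end of the path at B3LYP-D3(BJ)/def2-SVP in the gas phase came out 14.5 kcal/mol too low. On the location of the saddle point, the blind forecast that the transition state would be late does not hold: judged by how far the bond changes have come, the transition state is central. Now the sequence of the two bonds to oxygen. The forecast that C1-O8 would change before C5-O8 along the path holds: along the path C5-O8 lags behind C1-O8. As for the shape of the path, the forecast that the path would run in one stage holds: along the path the bonds change in one stage. What remains to inspect is the product end, where the contact of O8 with C5 and its separation from C1 can be read together: 100% into the stretch of the path in which the bonds change, the electronic energy at B3LYP-D3(BJ)/def2-SVP in the gas phase stands at 30.7 kcal/mol above the minimum at the reactant end of the path; C5-O8 is 1.51 Å long (bond order 0.88), C1-O8 is 2.30 Å long (0.04).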